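`C[C:8](C)=[C:9]=O.CC(=O)[C:5]#[CH:6]`

The bonds at stake among C8, C9, C5 and C6 are read off the reaction as drawn: `C[C:8](C)=[C:9]=O.CC(=O)[C:5]#[CH:6]>>CC(=O)[C:5]1=[CH:6][C:8](C)(C)[C:9]1=O`. As drawn, from left to right, this step is a [2+2] cycloaddition of a ketene with an alkyne to a cyclobutenone. In the ketene, C8, C9 and oxygen form a chain joined by two double bonds, and C8 bears two methyl groups. The alkyne has a triple bond between C5 and C6; C5 bears an acetyl group, and C6 bears one hydrogen. Two bonds form: C8-C6 joins the methyl-bearing carbon of the ketene to the hydrogen-bearing end of the alkyne, and C9-C5 joins the carbonyl carbon of the ketene to the acetyl-bearing end. The drawing shows no bond breaking. C8-C9 drops to a single bond. C5-C6, a triple bond in the alkyne, is a double bond in the product. The product contains a four-membered ring in the sequence C5, C6, C8, C9. C5 there carries two carbonyl groups as neighbours, the acetyl group and the ring carbonyl at C9. Every barrier here is an electronic energy at B3LYP-D3(BJ)/def2-SVP; no structure was relaxed in a solvent model: each such model acts on the gas-phase geometries as they are; every barrier is taken from the separated molecules. In the gas phase this step's barrier is 20.4 kcal/mol; in a conductor-like polarizable continuum model of toluene it is 20.1 kcal/mol; that makes a shift of -0.3 kcal/mol. Among the steps counted for the class, 102 in all, the same change of medium shifts the barrier by -0.9 kcal/mol in the median, and by -1.5 kcal/mol to -0.2 kcal/mol in eight of ten; this step belongs to those counted and lies within that span. For a further step that belongs to this class, the barrier in the conductor-like model of toluene is estimated as the one in the gas phase less 0.9 kcal/mol; the margin that goes with the estimate is 0.7 kcal/mol (so far does the span reach from its median); that margin is on the change of medium alone; more than half of the median shift is margin here (0.7 kcal/mol of 0.9 kcal/mol): the direction carries to a further step, the size much less so. This step's barrier by the rule is 20.4 kcal/mol less 0.9 kcal/mol, which is 19.5 kcal/mol, and the calculation in the conductor-like model of toluene has 20.1 kcal/mol; the gap, 0.6 kcal/mol, lies inside the margin; had nothing been taken off, only 0.3 kcal/mol would lie between the two: this step is served better without the rule.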